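`C[C:10]([CH3:7])=[CH:6][CH-:3][N+:8]#[C:5]C#N>>C[C:10](=[CH2:7])/[CH:6]=[CH:3]\[N:8]=[CH:5]\C#N`

`C[C:10]([CH3:7])=[CH:6][CH-:3][N+:8]#[C:5]c1cccc([N+](=O)[O-])c1>>C[C:10](=[CH2:7])/[CH:6]=[CH:3]\[N:8]=[CH:5]\c1cccc([N+](=O)[O-])c1`

One class holds both reactions shown: taken from left to right as drawn, either one is a [1,6] shift of hydrogen from a methyl group, cis to the dipole on the far carbon of the vinyl group, to the nitrile carbon of a C-vinyl nitrile ylide, giving a 2-azatriene.

The single change between the two structures: the group on C5, a cyano group in the cyano member and a 3-nitrophenyl group in the 3-nitrophenyl member. Left-hand side, for each member: the nitrile ylide. C5 is triply bonded to its nitrogen, that nitrogen has a formal positive charge and C3 a formal negative one. C3 is joined through C6 to C10, which carries two methyl groups; one of them is C7, with H7 on it. Right-hand side, for each member: the azatriene, with no formal charges on the chain. H7-C7 is gone and H7-C5 is the new bond, so C7 is now a terminal methylene carbon and C5 has a hydrogen. C7-C10 rises to a double bond, C10-C6 drops to a single bond and C6-C3 rises to a double bond. The triple bond from C5 to its nitrogen is a double bond on the right. Now the group. On both sides of both members it stands directly on C5, an atom whose bonds change. The cyano group is bound there through its own carbon. The 3-nitrophenyl group is bound there through a ring carbon, and its nitro group stands meta to that ring carbon, away from every atom whose bonds change.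

Neither the kind of energy nor the level changes: each number is an electronic reaction energy at B3LYP-D3(BJ)/def2-SVP; which member has the lower, that is the more negative, reaction energy is said only for differences above 1.0 kcal/mol; a reaction energy is, for both members, the difference between the reactant and the product, each at its lowest located minimum, left-hand side subtracted from right-hand side; the four numbers rest on the structures optimised in the gas phase.

For the reaction energy in the gas phase the calculation returns -21.4 kcal/mol for the cyano member and -25.1 kcal/mol for the 3-nitrophenyl member; the difference comes to 3.7 kcal/mol, and the lower value belongs to the 3-nitrophenyl member.

The reaction energies in a conductor-like polarizable continuum model of acetonitrile are -21.1 kcal/mol (the cyano member) and -24.5 kcal/mol (the 3-nitrophenyl member), so that the 3-nitrophenyl member lies 3.4 kcal/mol lower.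

Subtracting the cyano member's reaction energy from the 3-nitrophenyl member's gives the energy of a formal exchange: the 3-nitrophenyl member's reaction forwards, the cyano member's backwards.

On going from the gas phase to the conductor-like model of acetonitrile the reaction energy of the cyano member shifts by +0.3 kcal/mol, the one of the 3-nitrophenyl member by +0.6 kcal/mol; that takes the difference from -3.7 kcal/mol to -3.4 kcal/mol: a change of 0.3 kcal/mol.

For 123 counted pairs from 113 reactions of the class, 0.3 kcal/mol is the median size of a difference's change, 0.3 kcal/mol that of a reaction energy's shift; in eight pairs out of ten the change is 0.7 kcal/mol or less; a lower member can be named in the gas phase in 88 pairs: in the conductor-like model of acetonitrile the same member is lower in 78, the other in none, and the call is too close in 10; this pair is one of the pairs counted for the class.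

For a pair of the class that was not counted, no correction is applied: the difference in the gas phase is taken over in the conductor-like model of acetonitrile, and eight times out of ten that misses by 0.7 kcal/mol or less; in 78 of the 88 ranked pairs the lower member stays the same; in this class one reaction energy alone shifts no more than a difference changes: 0.3 kcal/mol against 0.3 kcal/mol in the median; the counts compare one setting with the other and give no verdict on the continuum model.

Carried over unchanged, this pair's difference would be off by 0.3 kcal/mol, within the 0.7 kcal/mol allowed; the 3-nitrophenyl member stays the lower member, in the gas phase and in the conductor-like model of acetonitrile.

How often such an estimate holds was counted on some computed cases of the class; for further cases it may hold less often.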